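`FC(F)(F)Oc1ccc([C:4]#[N+:3][CH-:9][CH:2]=[CH2:7])cc1`

In the reactant, C4 carries a phenyl ring with a trifluoromethoxy group at its para position, and C7 is the unsubstituted methylene end of a vinyl group, as the reaction shows: `FC(F)(F)Oc1ccc([C:4]#[N+:3][CH-:9][CH:2]=[CH2:7])cc1>>FC(F)(F)Oc1ccc([C:4]2=[N:3][CH:9]=[CH:2][CH2:7]2)cc1`. The step drawn here, read from left to right, is a 1,5-electrocyclisation of a C-vinyl nitrile ylide. C4, N3, C9, C2 and C7 make up an open chain. C4 is joined to N3 by a triple bond, and N3 bears the formal positive charge. Its neighbour C9 bears the formal negative charge and one hydrogen. C9 is bonded to C2, which also bears one hydrogen and is doubly bonded to C7. The two ends of this chain are the atoms that become bonded: C4-C7 forms. C2-C7 drops to a single bond, and C9-C2 rises to a double bond. C4-N3, a triple bond in the reactant, is a double bond in the product. The product contains a new five-membered ring of one nitrogen and four carbons, and it carries no formal charge. In that ring, C4 bears the aryl group and C7 is a methylene group bonded to C4 and C2, while C9 and C2 are the two alkene carbons, with C9 bonded to N3. Counted from the reactant at its lowest located minimum: electronic energies, gas phase, geometries from B3LYP-D3(BJ)/def2-SVP throughout. Between B3LYP/def2-SVP and B3LYP-D3(BJ)/def2-SVP this step's barrier moves by -2.1 kcal/mol: from 13.8 kcal/mol to 11.7 kcal/mol. In its class 145 steps are computed alike, median move -1.1 kcal/mol; the middle eight tenths reach from -2.5 kcal/mol to -0.3 kcal/mol: this step lies inside that span. The class moves by -1.1 kcal/mol in the median, by less than its allowance; on a single step the median may help or not; for a next step computed alike, put the B3LYP-D3(BJ)/def2-SVP barrier at the B3LYP/def2-SVP barrier plus the class's median, allowance 1.4 kcal/mol: in the class itself that held for eight of ten or more of the steps. By themselves this step's two barriers differ by 2.1 kcal/mol; once the median is added the distance is 1.0 kcal/mol (the sum: 12.7 kcal/mol): within the allowance. This step is itself among the 145 steps counted.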